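Look at the ring as drawn, `Cn1nc[cH:4][n:7]1`, and ask what sits around the two atoms that matter. The ring has five members: three nitrogens in a row and two carbons. The middle nitrogen carries the methyl group. N7 is one of its two ring neighbours, and N7 is bonded directly to C4. C4 bears the hydrogen H4 and is joined on its other side to the second ring carbon. In the product, `CN1[N-]C=[C+:4][NH:7]1`, the former H4 stands on N7, C4 is drawn with a positive charge, and the nitrogen on the other side of the methyl-bearing one is drawn with a negative charge. What has to happen? C4-H4 breaks and N7-H4 forms. C4 and N7 are already bonded, so the reacting atoms make a ring of three atoms at the transition state.

What would you expect from the drawings alone? A forecaster who saw only the structures reasoned that the product gives up the stabilisation of the parent ring and would lie high above it. It reasoned that the transition state should therefore look like the product. The forecaster argued that the carbon-hydrogen bond would have to stretch considerably, since the lone pair on the nitrogen was thought to be poorly placed to accept the hydrogen. The break was therefore expected to run ahead of the new bond to nitrogen. The forecaster held that a hydrogen shift between directly bonded atoms should be costly. It expected a single transition state with no intermediate.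

Now walk the path with me. Two conventions come with us: the level is B3LYP-D3(BJ)/def2-SVP in the gas phase and the energies are given in electronic energy, unless something else is named; a barrier is counted from the minimum at the reactant end of the path. Also, bond orders are Wiberg bond orders in the IAO basis.

Where does H4 stand on the way up, and what has been paid by then? The calculation gives a point on the reactant side: 18% into the stretch of the path in which the bonds change, the electronic energy at B3LYP-D3(BJ)/def2-SVP in the gas phase stands at 64.6 kcal/mol above the minimum at the reactant end of the path; N7-H4 is 1.48 Å long (bond order 0.11), C4-H4 is 1.18 Å long (0.80). Keep your eye on the same two distances and look next for the top of the profile. There the calculation gives a barrier of 86.5 kcal/mol in electronic energy above the minimum at the reactant end of the path at B3LYP-D3(BJ)/def2-SVP in the gas phase. With the energy taken again on the same geometries, it gives a barrier of 84.8 kcal/mol in electronic energy above the minimum at the reactant end of the path at ωB97M-V/def2-TZVP//B3LYP-D3(BJ)/def2-SVP in the gas phase. On the height, the blind forecast of 72.0 kcal/mol for the barrier in electronic energy above the minimum at the reactant end of the path at B3LYP-D3(BJ)/def2-SVP in the gas phase came out 14.5 kcal/mol too low.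

Where along the bond changes does that top lie? The calculation says that the transition state comes at 57% of the stretch of the path in which the bonds change. On the position, the blind forecast that the transition state would be late holds: judged by how far the bond changes have come, the transition state is late.

Do the two bonds wait for each other? For the bond to carbon, C4-H4 reaches half of its change at 48% of the stretch of the path in which the bonds change; for the bond to nitrogen, N7-H4 reaches half of its change at 51% of that stretch. In addition, at the transition state, C4-H4 and N7-H4 are about equally far along. On the sequence, the blind forecast that C4-H4 would change before N7-H4 along the path stays open: the calculation does not settle it.

Now cross to the product side and ask to which atom H4 belongs there. The calculation gives this point beyond the top: 78% into the stretch of the path in which the bonds change, the electronic energy at B3LYP-D3(BJ)/def2-SVP in the gas phase stands at 81.3 kcal/mol above the minimum at the reactant end of the path; N7-H4 is 1.08 Å long (bond order 0.73), C4-H4 is 1.57 Å long (0.14). Is there any stop on the way? On the shape of the path, the blind forecast that the path would run in one stage holds: the path runs in one stage.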